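Here is the structure to look at: `n1(c[cH:9][c:7]2c1cc[cH:6][c:4]2-[c:10]1[c:3]([nH]n[cH:8]1)C(F)([F:1])F)C(=O)[C@@H]1CCCN1C#N`. Start at the cyano group, which sits on the nitrogen of a saturated five-membered pyrrolidine ring. Three methylene carbons run around that ring to the drawn stereocentre beside the nitrogen, and this carbon carries a carbonyl. The carbonyl is attached to the nitrogen of an indole, giving an acyl indole. Walk across the indole to the ring fusion atom C7, and the next atom along the benzene half is C4. From C4 a single bond runs to C10 of a pyrazole, a five-membered ring with two adjacent nitrogens, one of which carries a hydrogen. The moving part is C4-C10.

Energies and coordinates were obtained with a neural network potential, OrbMol v2.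

The drawing leaves several things open. How far do the two rings stand from a common plane at rest? Which atoms meet as they pass? How tall is the barrier, and does either side finish ahead in energy?

No bond forms or breaks: this is the passage of two linked aromatic rings through one plane.

Next to the axis, C3 bears a trifluoromethyl group, C8 bears a hydrogen, C7 belongs to a fused ring and C6 bears a hydrogen. In the flat form C7 lines up with C8, and C6 with C3.

Take the shape first. The twist of one ring against the other is about 50° in the form it leaves, 0° at the saddle point and about 50° in the form it reaches. In the form it leaves C4-C10 is 1.47 Å, at the transition state 1.48 Å, in the form it reaches 1.47 Å. The angle C7-C4-C10 moves from 120° in the form it leaves to 123° at the saddle point and to 120° in the form it reaches.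

The potential approximates ωB97M-V in def2-TZVPD.

Now the atoms that meet. H9 sits on the indole carbon one bond out from C7, and H8 sits on C8 of the pyrazole. H6 sits on C6, and F1 is one of the three fluorines on the group at C3. At the transition state, where C7 meets C8, H9···H8 is down to 1.85 Å, and at the transition state, where C6 meets C3, H6···F1 is down to 2.29 Å.

The scale is gas-phase electronic energy, from the first minimum, save where noted.

The passage goes over a saddle point 4.9 kcal/mol above the start in electronic energy, and that same summit carries a barrier of 6.1 kcal/mol in free energy at 298 K, low modes treated after Grimme.

The path began from one starting conformer.

End minus start is 0.0 kcal/mol in electronic energy, too little to call one the lower, and in free energy at 298 K, end minus start is 0.0 kcal/mol.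

The passage with C7 facing C3 was not computed.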